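Look at the reaction as drawn: `C/[CH:8]=[CH:2]/[CH:6]=[CH2:9].C/[N:5]=[CH:4]/C1CC1>>C[C@H:8]1[CH:2]=[CH:6][CH2:9][C@@H:4](C2CC2)[N:5]1C`. On the diene you see a methyl group on C8, and C9 is a bare methylene end. On the imine a methyl group stands on N5 and a cyclopropyl group on C4. Now take the partner `C/[N:5]=[CH:4]/C1OCCO1`. What is different? One group: a 1,3-dioxolan-2-yl group stands on C4 in place of the cyclopropyl group, and the diene is the same in both members. Where does that sit relative to the reacting atoms? Right on one of them. C9-C4 forms at that carbon, C8-N5 forms at the other end of the imine, and a ring of six atoms closes.

What would you expect from the structures alone? The forecaster reasoned that the two oxygens of the 1,3-dioxolan-2-yl group would pull density away from C4 and lower the empty orbital of the imine. It argued that the cyclopropyl group would push density into the imine and raise that orbital. The forecaster expected the 1,3-dioxolan-2-yl member to reach its transition state more easily, and it guessed a size for the gap as well.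

The setting, unless another is named: electronic energy, ωB97M-V/def2-TZVP//B3LYP-D3(BJ)/def2-SVP, the gas phase, with a barrier measured from the separated molecules. The blind forecast that the 1,3-dioxolan-2-yl member would have the lower barrier holds: the barrier in electronic energy above the separated molecules at ωB97M-V/def2-TZVP//B3LYP-D3(BJ)/def2-SVP in the gas phase for the 1,3-dioxolan-2-yl member, 24.0 kcal/mol, is lower than that for the cyclopropyl member, 26.8 kcal/mol. On the size of the gap, the blind forecast of 2.0 kcal/mol for the gap by which the 1,3-dioxolan-2-yl member would lie below the other, both barriers taken in electronic energy above the separated molecules at ωB97M-V/def2-TZVP//B3LYP-D3(BJ)/def2-SVP in the gas phase, came out 0.8 kcal/mol too small, which counts as a hit. From one member to the other, the barrier in electronic energy above the separated molecules at ωB97M-V/def2-TZVP//B3LYP-D3(BJ)/def2-SVP in the gas phase of the cyclopropyl member lies 2.8 kcal/mol above that of the 1,3-dioxolan-2-yl member.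

Now turn to the two transition states, both endo, with the reacting atoms in a ring of six atoms. The bond orders are of Wiberg's kind, in the IAO basis and the charges are IAO charges, at B3LYP-D3(BJ)/def2-SVP. C4 carries the change. What length does C9-C4 have? C9-C4 at the transition state of the cyclopropyl member, 2.19 Å, is longer than that bond at the transition state of the 1,3-dioxolan-2-yl member, 2.09 Å. And the bond at the nitrogen end? C8-N5 at the transition state of the cyclopropyl member, 2.05 Å, is shorter than that bond at the transition state of the 1,3-dioxolan-2-yl member, 2.18 Å. C8-N5 and C9-C4 are about equally far along at the transition state of the cyclopropyl member. Where does each transition state lie on the path? The transition state of the cyclopropyl member is central, and the transition state of the 1,3-dioxolan-2-yl member is early. Where does the step end? The reaction energy in electronic energy between the separate, relaxed molecules of the two sides at ωB97M-V/def2-TZVP//B3LYP-D3(BJ)/def2-SVP in the gas phase for the 1,3-dioxolan-2-yl member, -33.5 kcal/mol, is lower than that for the cyclopropyl member, -28.2 kcal/mol.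

What about the charges on the reacting atoms? Take the methylene end: the charge on C9 at the transition state of the 1,3-dioxolan-2-yl member, -0.29 e, is more positive than that at the transition state of the cyclopropyl member, -0.32 e. Its partner in the new bond comes next: the charge on C4 at the transition state of the cyclopropyl member, 0.03 e, is more positive than that at the transition state of the 1,3-dioxolan-2-yl member, -0.01 e. At the other end of the diene, the charge on C8 at the transition state of the 1,3-dioxolan-2-yl member, -0.03 e, and that at the transition state of the cyclopropyl member, -0.02 e, are about the same. That leaves the nitrogen: the charge on N5 at the transition state of the 1,3-dioxolan-2-yl member, -0.32 e, is more negative than that at the transition state of the cyclopropyl member, -0.27 e.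

Does the charge on N5 go along with the barrier here?

In this pair the lower barrier in electronic energy above the separated molecules at ωB97M-V/def2-TZVP//B3LYP-D3(BJ)/def2-SVP in the gas phase goes with the more negative charge on N5 at the transition state.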